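I begin with what is drawn. `Clc1ccccc1/[CH:2]=[CH:1]/[CH2:3][B:6](Cl)Cl>>Clc1ccccc1[C@H:2]([B:6](Cl)Cl)[CH:1]=[CH2:3]` is the 2-chlorophenyl member, and `C[Si](C)(C)/[CH:2]=[CH:1]/[CH2:3][B:6](Cl)Cl>>C[Si](C)(C)[C@H:2]([CH:1]=[CH2:3])[B:6](Cl)Cl` is the trimethylsilyl member. In both, a boron bearing two chlorines, B6, sits on C3, a methylene end. C3 is joined to C1, and C1 carries a double bond to C2. The varied group sits on C2. That is the whole difference.

I read the bonds next. B6 leaves C3 and bonds to C2, so B6-C2 forms and B6-C3 breaks. C3-C1 rises to a double bond and C1-C2 drops to a single bond. So the change sits on an atom that gains a bond. The 2-chlorophenyl ring joins C2 through a ring carbon, and its chlorine stands on the neighbouring ring carbon. The trimethylsilyl group joins C2 through silicon.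

What should the group do? The forecaster reasoned that the ring of the 2-chlorophenyl member was conjugated with the double bond. It expected that conjugation to be lost as C2 turned tetrahedral. It thought the ring would not repay that cost. The forecaster judged that silicon interacted only weakly with the double bond. It expected little to be sacrificed at C2 in the trimethylsilyl member. The forecaster argued that silicon should stabilise the partial negative charge that C2 acquires. The forecaster concluded that the trimethylsilyl member would have the lower barrier. It also guessed a size for the gap between the two barriers, with the lost conjugation as the main source.

Unless something else is named, an energy here is an electronic energy at ωB97M-V/def2-TZVP on geometries from B3LYP-D3(BJ)/def2-SVP in the gas phase, and a barrier is counted from the reactant at its lowest located minimum. The blind forecast that the trimethylsilyl member would have the lower barrier holds: the barrier in electronic energy above the reactant at its lowest located minimum at ωB97M-V/def2-TZVP//B3LYP-D3(BJ)/def2-SVP in the gas phase for the trimethylsilyl member, 19.0 kcal/mol, is lower than that for the 2-chlorophenyl member, 22.7 kcal/mol. The size of the gap: the blind forecast of 3.0 kcal/mol for the gap by which the trimethylsilyl member would lie below the other, both barriers taken in electronic energy above the reactant at its lowest located minimum at ωB97M-V/def2-TZVP//B3LYP-D3(BJ)/def2-SVP in the gas phase, came out 0.7 kcal/mol too small, which counts as a hit. I carry one difference forward: the barrier in electronic energy above the reactant at its lowest located minimum at ωB97M-V/def2-TZVP//B3LYP-D3(BJ)/def2-SVP in the gas phase of the 2-chlorophenyl member lies 3.7 kcal/mol above that of the trimethylsilyl member.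

Now I turn to the transition states, one bond at a time. The group stands on C2. The next bond to ask about is B6-C2. The calculation has 1.77 Å for B6-C2 and 1.84 Å for B6-C3 at the transition state of the trimethylsilyl member. Beside it stands 1.76 Å for B6-C2 and 1.89 Å for B6-C3 at the transition state of the 2-chlorophenyl member. The two members are about the same in the B6-C2 distance and the synchronicity, all at the transition state.

That leaves the breaking bond. What does B6-C3 do in each member? B6-C3 at the transition state of the 2-chlorophenyl member, 1.89 Å, is longer than that bond at the transition state of the trimethylsilyl member, 1.84 Å.

A word on the measure I use now: bond orders are Wiberg bond orders in the IAO basis, at B3LYP-D3(BJ)/def2-SVP. At the transition state of the trimethylsilyl member, B6-C2 is further along than B6-C3. The same question for the ring member: at the transition state of the 2-chlorophenyl member, B6-C2 is further along than B6-C3. I put the two bonds on one scale. The mean share of their change in bond order that the two forming and breaking bonds have made at the transition state of the 2-chlorophenyl member, 57%, is larger than that at the transition state of the trimethylsilyl member, 50%. As for the place on the path, the transition state is central in both members.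

Where does each step end? The reaction energy in electronic energy between the separate, relaxed molecules of the two sides at ωB97M-V/def2-TZVP//B3LYP-D3(BJ)/def2-SVP in the gas phase for the trimethylsilyl member, -4.9 kcal/mol, is lower than that for the 2-chlorophenyl member, 1.9 kcal/mol.

I finish with the second set of barriers: the barrier in electronic energy above the reactant at its lowest located minimum at B3LYP-D3(BJ)/def2-SVP in the gas phase for the 2-chlorophenyl member, 25.8 kcal/mol, is higher than that for the trimethylsilyl member, 21.2 kcal/mol.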